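`C[C:9](=[CH2:2])[O:7][CH2:8][C:4]#[C:6]c1ccccc1F`

Let us start with the two bonds at stake: C2-C6 has to be made and O7-C8 has to be broken, and here is the reaction as drawn: `C[C:9](=[CH2:2])[O:7][CH2:8][C:4]#[C:6]c1ccccc1F>>C[C:9]([CH2:2][C:6](c1ccccc1F)=[C:4]=[CH2:8])=[O:7]`. As drawn, from left to right, this step is a propargyl Claisen-type [3,3]-sigmatropic rearrangement to an allene.

Now take the left-hand side atom by atom. O7 joins C9 to the methylene carbon C8. C9 carries a methyl group and a double bond to the terminal methylene carbon C2. C8 is attached to C4, and C4 is triple-bonded to C6, which bears the fluorinated benzene ring.

Then look at the right-hand side. C2 is now bonded to C6, and O7 has parted from C8. C9-O7 rises to a double bond, and C2-C9 drops to a single bond. C4-C6 is triple on the left and double on the right. C8-C4 rises to a double bond, so C8, C4 and C6 make up the allene. Run your finger along the chain from C2 through C9, O7, C8 and C4 to C6: at the transition state these reacting atoms form a ring of six.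

You need two conventions for the numbers that come next. To begin with, unless something else is named, barriers are counted from the minimum at the reactant end of the path and given in electronic energy, in the gas phase, at B3LYP-D3(BJ)/def2-SVP. Also, bond orders are Wiberg bond orders in the IAO basis. The path has a single stage.

So let us walk along that path. How do C2-C6 and O7-C8 stand at our opening stop? 23% into the stretch of the path in which the bonds change, the electronic energy at B3LYP-D3(BJ)/def2-SVP in the gas phase stands at 20.5 kcal/mol above the minimum at the reactant end of the path; C2-C6 is 2.36 Å long (bond order 0.15), O7-C8 is 1.61 Å long (0.75).

Where does the transition state lie? The transition state is reached at 40% of the stretch of the path in which the bonds change.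

Is that an early or a late transition state? At the transition state the two forming and breaking bonds stand, on average, at 40% of their change in bond order; under 40% counts as early and over 60% as late, so it is central; the per cent of the stretch measures something else, the place on the way.

And how high do you have to go to reach it? The calculation gives a 24.8 kcal/mol barrier at B3LYP-D3(BJ)/def2-SVP in the gas phase, in electronic energy, above the minimum at the reactant end of the path. A second level of theory gives a 29.0 kcal/mol barrier at ωB97M-V/def2-TZVP//B3LYP-D3(BJ)/def2-SVP in the gas phase, in electronic energy, above the minimum at the reactant end of the path.

Now carry on past the transition state. Where do C2-C6 and O7-C8 stand at our closing stop? 100% into the stretch of the path in which the bonds change, the electronic energy at B3LYP-D3(BJ)/def2-SVP in the gas phase stands at 6.6 kcal/mol below the minimum at the reactant end of the path; C2-C6 is 1.58 Å long (bond order 0.91), O7-C8 is 2.41 Å long (0.04).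

At 100% of that stretch the path is not yet at its end: the energy there lies 17.4 kcal/mol above the minimum at the product end of the path. For the whole step the calculation finds a -24.0 kcal/mol reaction energy at B3LYP-D3(BJ)/def2-SVP in the gas phase, in electronic energy, between the minima at the two ends of the path.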